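The bonds to be made and broken are read from the labelled reaction `[CH:9]#[N+:2][NH-:3].O=C(C(F)(F)F)[CH:4]=[CH2:8]>>O=C(C(F)(F)F)[C@H:4]1[NH:3][N:2]=[CH:9][CH2:8]1`. The step drawn here, read from left to right, is a 1,3-dipolar cycloaddition of a nitrile imine to an alkene. Two bonds have to be made, C9-C8 and N3-C4, and no bond has to be broken outright. Two drawn multiple bonds give up order instead: C9-N2 drops from a triple to a double bond, and C8-C4 drops to a single bond. One partner, `[CH:9]#[N+:2][NH-:3]`, is a chain of three heavy atoms, C9, N2 and N3. C9 is a terminal carbon that bears one hydrogen and is triply bonded to N2. N2 carries a formal positive charge and bears no hydrogen; it is singly bonded to N3, which carries a formal negative charge and one hydrogen. This chain bears no other substituent. The other partner, `[CH2:8]=[CH:4]C(=O)C(F)(F)F`, is a ketone. Its carbonyl carbon carries a trifluoromethyl group on one side and a vinyl group on the other. In the vinyl group, C8 is the methylene end, with two hydrogens, and C4 is the inner carbon, with one hydrogen and the bond to the carbonyl carbon. The drawn pairing joins the carbon end of the chain, C9, to the methylene end, C8, and the nitrogen end, N3, to C4, the carbon that bears the carbonyl group. The product `O=C([C@@H:4]1[CH2:8][CH:9]=[N:2][NH:3]1)C(F)(F)F` holds a new five-membered ring, closed by the two new bonds, in which C9-N2 is the one double bond; C4 is now a stereocentre, bearing the trifluoroacetyl group, N3 and C8. Electronic energies in the gas phase, barriers from the complex of the two partners; both levels on geometries from B3LYP-D3(BJ)/def2-SVP. At B3LYP-D3(BJ)/def2-SVP the saddle point lies 5.5 kcal/mol below the separated molecules and above the complex to which they first bind, 8.3 kcal/mol below them: the barriers here count from that complex. One caution: in a basis of this size each partner borrows the other's basis functions once the two are close, which lowers the complex and the transition state by a few kcal/mol against the separated molecules (basis-set superposition). This step's barrier reads 2.8 kcal/mol at B3LYP-D3(BJ)/def2-SVP and 3.1 kcal/mol at B3LYP-D3(BJ)/def2-TZVP, a move by +0.3 kcal/mol. Over 285 steps of the class, computed alike, that change has a median of +0.7 kcal/mol; its middle eight tenths run from +0.1 kcal/mol to +1.5 kcal/mol: this step lies inside that span. What to allow for on a next step of this class computed alike: 0.8 kcal/mol around the barrier at B3LYP-D3(BJ)/def2-SVP with the class's median added, as in eight of ten or more of these steps. For this step the sum is 3.5 kcal/mol and the barrier at B3LYP-D3(BJ)/def2-TZVP 3.1 kcal/mol: 0.4 kcal/mol apart, within the allowance; with nothing added the two barriers lie 0.3 kcal/mol apart; this step is itself among the 285 steps counted.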